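Start with the drawing and the groups on the reacting atoms: `COC(=O)C[N-:9]/[N+:4](C)=[N:7]/C.C[CH:3]=[CH2:2]>>COC(=O)C[N:9]1[N:4](C)[N:7](C)[C@H:3](C)[CH2:2]1`.

The step drawn here, read from left to right, is a 1,3-dipolar cycloaddition of an azimine to an alkene.

In the three-nitrogen chain of `C/[N:7]=[N+:4](\C)[N-:9]CC(=O)OC`, every nitrogen carries one carbon group. The end nitrogen N9 bears the formal negative charge and a methylene group, and that methylene is attached to a methyl ester group, which puts the ester carbonyl carbon one carbon away from N9. The central nitrogen N4 bears the formal positive charge and a methyl group, and it is drawn with a double bond to N7. N7, at the other end of the chain, bears a methyl group of its own. The partner `[CH2:2]=[CH:3]C` is propene. Its alkene carbon C3 bears a methyl group and one hydrogen, while C2 is the terminal methylene end with two hydrogens.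

Two new bonds form, each joining an end nitrogen of the chain to an alkene carbon. N7-C3 forms at the methyl-bearing alkene carbon, and N9-C2 forms at the methylene end. In the same step, N7-N4 drops to a single bond and C3-C2 drops to a single bond. The saddle point of this step is exo, with the reacting atoms in a ring of five atoms.

The product `COC(=O)C[N:9]1[CH2:2][C@@H:3](C)[N:7](C)[N:4]1C` is a saturated five-membered ring of three nitrogens and two carbons, with no formal charge left on any atom. N9 now bears C2 and the ester arm, N7 bears C3 and its methyl group, and C3 is a stereocentre with a methyl group and one hydrogen.

On geometries from B3LYP-D3(BJ)/def2-SVP throughout: electronic energies in the gas phase, with barriers from the separated molecules.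

Between B3LYP/def2-SVP and B3LYP-D3(BJ)/def2-SVP this step's barrier moves by -8.2 kcal/mol: from 28.0 kcal/mol to 19.8 kcal/mol.

The class's own record, 154 steps computed alike: a median move of -10.3 kcal/mol, eight of ten from -11.6 kcal/mol to -8.5 kcal/mol: this step lies over the upper end of that span.

What to allow for on a next step of this class computed alike: 1.8 kcal/mol around the barrier at B3LYP/def2-SVP with the class's median added, as in eight of ten or more of these steps.

For this step the sum did not come within the allowance: 17.7 kcal/mol, 2.1 kcal/mol from its barrier at B3LYP-D3(BJ)/def2-SVP.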